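`C=C/[CH:2]=[C:5](Cl)\[CH:8]=[CH:7]/[CH3:3]`

A: H3-C2 has to form and H3-C3 has to break: H3 leaves the methyl carbon C3 of `C=C/[CH:2]=[C:5](Cl)\[CH:8]=[CH:7]/[CH3:3]` and arrives on C2, which gives `C=C/C=C(/Cl)CC=C`.

B: And the carbon chain between those two atoms?

A: C3-C7 rises to a double bond, C8-C5 rises to a double bond, C7-C8 drops to a single bond and C5-C2 drops to a single bond. The chlorine stays on C5 throughout.

B: Where do the structures of this step come from?

A: The saddle point and the minima on both sides were optimised at B3LYP-D3(BJ)/def2-SVP, in the gas phase. Every other level is a single point on those structures.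

B: Then two questions are open. How high is the barrier at each level, and how far does each number stand from the one at the level of the geometry?

A: Barriers are counted from the reactant at its lowest located minimum; unless something else is named they are given in electronic energy, in the gas phase, at B3LYP-D3(BJ)/def2-SVP. The passage of H3 from C3 to C2 faces a 38.5 kcal/mol barrier in electronic energy above the reactant at its lowest located minimum at B3LYP-D3(BJ)/def2-SVP in the gas phase.

B: Two of the other levels differ from each other only in basis set. What do they give?

A: One comes to a 36.7 kcal/mol barrier in electronic energy above the reactant at its lowest located minimum at PBE0-D3(BJ)/def2-SVP//B3LYP-D3(BJ)/def2-SVP in the gas phase, the other to a 37.6 kcal/mol barrier in electronic energy above the reactant at its lowest located minimum at PBE0-D3(BJ)/def2-TZVP//B3LYP-D3(BJ)/def2-SVP in the gas phase.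

B: And the remaining three levels?

A: The same saddle point stands at a 42.2 kcal/mol barrier in electronic energy above the reactant at its lowest located minimum at M06-2X/def2-TZVP//B3LYP-D3(BJ)/def2-SVP in the gas phase. Next comes a 41.9 kcal/mol barrier in electronic energy above the reactant at its lowest located minimum at ωB97M-V/def2-TZVP//B3LYP-D3(BJ)/def2-SVP in the gas phase, and then a 41.5 kcal/mol barrier in electronic energy above the reactant at its lowest located minimum at ωB97X-D/6-311+G(d,p)//B3LYP-D3(BJ)/def2-SVP in the gas phase.

B: Now the reaction energies, in the same order.

A: The step has a reaction energy of 4.6 kcal/mol in electronic energy between the separate, relaxed molecules of the two sides at B3LYP-D3(BJ)/def2-SVP in the gas phase. The pair from before gives a reaction energy of 4.7 kcal/mol in electronic energy between the separate, relaxed molecules of the two sides at PBE0-D3(BJ)/def2-SVP//B3LYP-D3(BJ)/def2-SVP in the gas phase and a reaction energy of 4.6 kcal/mol in electronic energy between the separate, relaxed molecules of the two sides at PBE0-D3(BJ)/def2-TZVP//B3LYP-D3(BJ)/def2-SVP in the gas phase. The remaining three give a reaction energy of 3.9 kcal/mol in electronic energy between the separate, relaxed molecules of the two sides at M06-2X/def2-TZVP//B3LYP-D3(BJ)/def2-SVP in the gas phase, a reaction energy of 3.4 kcal/mol in electronic energy between the separate, relaxed molecules of the two sides at ωB97M-V/def2-TZVP//B3LYP-D3(BJ)/def2-SVP in the gas phase and a reaction energy of 4.2 kcal/mol in electronic energy between the separate, relaxed molecules of the two sides at ωB97X-D/6-311+G(d,p)//B3LYP-D3(BJ)/def2-SVP in the gas phase.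

B: Back to the second question, then. What separates each barrier from the one at the level of the geometry, starting with the pair?

A: Going from B3LYP-D3(BJ)/def2-SVP to PBE0-D3(BJ)/def2-SVP//B3LYP-D3(BJ)/def2-SVP, in electronic energy in the gas phase, lowers the barrier, counted from the reactant at its lowest located minimum, by 1.7 kcal/mol. For the wider basis set of the pair, going from B3LYP-D3(BJ)/def2-SVP to PBE0-D3(BJ)/def2-TZVP//B3LYP-D3(BJ)/def2-SVP, in electronic energy in the gas phase, moves the barrier, counted from the reactant at its lowest located minimum, by 0.8 kcal/mol, which counts as about the same.

B: And the remaining three?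

A: Going from B3LYP-D3(BJ)/def2-SVP to M06-2X/def2-TZVP//B3LYP-D3(BJ)/def2-SVP, in electronic energy in the gas phase, raises the barrier, counted from the reactant at its lowest located minimum, by 3.8 kcal/mol. Next, going from B3LYP-D3(BJ)/def2-SVP to ωB97M-V/def2-TZVP//B3LYP-D3(BJ)/def2-SVP, in electronic energy in the gas phase, raises the barrier, counted from the reactant at its lowest located minimum, by 3.4 kcal/mol. Finally, going from B3LYP-D3(BJ)/def2-SVP to ωB97X-D/6-311+G(d,p)//B3LYP-D3(BJ)/def2-SVP, in electronic energy in the gas phase, raises the barrier, counted from the reactant at its lowest located minimum, by 3.1 kcal/mol.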